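I begin with the groups in the drawing: `C[C:9]1(C)[O:1][CH:4]=[C:8]1F>>C[C:9](C)=[C:8](F)[CH:4]=[O:1]`. Two methyl groups sit on C9. A fluorine sits on C8. C4 carries one hydrogen. O1 bridges C4 and C9. The reactant ring has four members, and the product has no ring.

Now I go bond by bond. One bond breaks, O1-C9. O1-C4 rises to a double bond. C8-C9 rises to a double bond. C4-C8 drops to a single bond. The step drawn here, read from left to right, is a four-electron ring opening of a 2H-oxete.

I take the breaking bond now. It joins O1 to the carbon with the two methyl groups. How long is it at the transition state? In the optimised structures I set O1-C9 measuring 1.49 Å at the reactant end of the path beside O1-C9 measuring 2.06 Å at the transition state.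

Length alone leaves me with a question about bonding, so I need a measure. The bond orders are of Wiberg's kind, in the IAO basis and the charges are IAO charges, at B3LYP-D3(BJ)/def2-SVP. How far has the breaking bond come? The saddle point shows an O1-C9 bond order of 0.46 at the transition state. O1-C9 stands at 52% of its change in bond order.

What about the ring bonds that keep both their atoms? I read off an O1-C4 bond order of 1.34, a C8-C9 bond order of 1.16 and a C4-C8 bond order of 1.51.

Does charge gather on either end of the opening bond? I check the oxygen end, where I have -0.39 e on O1 at the reactant end of the path and -0.45 e on O1 at the transition state. Then I check the carbon end, with 0.23 e on C9 at the reactant end of the path and 0.23 e on C9 at the transition state.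

Where does this point lie between reactant and product? This is a central transition state. Does the path break into separate parts? In the calculation, along the path the bonds change in one stage.

That settles the structure, so I move on to the energy. Unless something else is named, an energy here is a free energy (harmonic, 1 atm) at ωB97M-V/def2-TZVP on geometries from B3LYP-D3(BJ)/def2-SVP in the gas phase, and a barrier is counted from the minimum at the reactant end of the path. How high is the climb? The calculation gives a barrier of 27.4 kcal/mol in free energy (harmonic, 1 atm) above the minimum at the reactant end of the path at ωB97M-V/def2-TZVP//B3LYP-D3(BJ)/def2-SVP in the gas phase.

Where does the step end? It ends with a reaction energy in free energy (harmonic, 1 atm) between the minima at the two ends of the path at ωB97M-V/def2-TZVP//B3LYP-D3(BJ)/def2-SVP in the gas phase that comes to -29.2 kcal/mol.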